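Start with the groups around the reacting atoms in `O=c1o[cH:7][cH:4][cH:8][cH:2]1.C/[CH:9]=[CH:1]\Cl>>C[C@H:9]1[C@@H:7]2OC(=O)[C@@H:2]([CH:8]=[CH:4]2)[C@H:1]1Cl`. In the ring, C7 is bonded to the ring oxygen and C2 stands next to the carbonyl carbon. On the alkene, C9 carries the methyl group and C1 carries the chlorine. As drawn, from left to right, this step is a Diels-Alder reaction of a 2-pyrone with an alkene. Two bonds form, C2-C1 and C7-C9. C1-C9 drops to a single bond, C2-C8 and C4-C7 drop to single bonds, and C8-C4 rises to a double bond.

What should you expect from these structures alone? The forecaster reasoned that the flat conjugated ring would give up delocalization on the way to a bent transition state. The forecaster judged the alkene unactivated, with no strong polarity to lower the barrier. Both features should make this step harder than a cycloaddition of an open-chain diene with a bare alkene. Trading two pi bonds for two new single bonds should be strongly favorable. The forecaster thought that lost ring conjugation and the new bicyclic framework would blunt that gain. It expected a downhill reaction, less so than for an open-chain diene.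

Before any energy, fix the terms: the level is ωB97M-V/def2-TZVP//B3LYP-D3(BJ)/def2-SVP in the gas phase, the energies are given in electronic energy and a barrier is counted from the separated molecules, unless something else is named. How high is the saddle point? The calculation gives a barrier of 22.7 kcal/mol above the separated molecules, in electronic energy at ωB97M-V/def2-TZVP//B3LYP-D3(BJ)/def2-SVP in the gas phase. The blind forecast of 28.0 kcal/mol for the barrier in electronic energy above the separated molecules at ωB97M-V/def2-TZVP//B3LYP-D3(BJ)/def2-SVP in the gas phase was 5.3 kcal/mol too high.

Where do you start counting? The two partners form a complex at the reactant end of the path. That start gives a barrier of 28.1 kcal/mol above the complex of the two partners, in electronic energy at ωB97M-V/def2-TZVP//B3LYP-D3(BJ)/def2-SVP in the gas phase. And how far apart do the two zeros lie? Counted from the complex of the two partners the barrier in electronic energy at B3LYP-D3(BJ)/def2-SVP in the gas phase is 7.6 kcal/mol higher than counted from the separated molecules. The depth of the complex is no sharp number here: in a double-zeta basis close partners borrow each other's basis functions, and that lowers both the complex and the transition state by a few kcal/mol against the separated molecules.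

Now keep every geometry and change only the method. With the saddle point and the minima on both sides kept as optimised at B3LYP-D3(BJ)/def2-SVP, the barrier in electronic energy above the separated molecules in the gas phase comes to 18.4 kcal/mol at B3LYP-D3(BJ)/def2-SVP, 22.5 kcal/mol at M06-2X/def2-TZVP, 25.8 kcal/mol at ωB97X-D/def2-TZVP and 22.7 kcal/mol at ωB97M-V/def2-TZVP. How far do two of these sit from the value at the geometry's own level? In electronic energy in the gas phase, the change from B3LYP-D3(BJ)/def2-SVP to M06-2X/def2-TZVP//B3LYP-D3(BJ)/def2-SVP raises the barrier, counted from the separated molecules, by 4.1 kcal/mol. Likewise, in electronic energy in the gas phase, the change from B3LYP-D3(BJ)/def2-SVP to ωB97X-D/def2-TZVP//B3LYP-D3(BJ)/def2-SVP raises the barrier, counted from the separated molecules, by 7.4 kcal/mol.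

Next, wrap the molecules in a continuum. The barrier, counted from the separated molecules, moves by 0.4 kcal/mol on the way from the gas phase into the SMD (solvation model based on density) continuum model of toluene, at B3LYP-D3(BJ)/def2-SVP, in electronic energy: the two values count as about the same. And for the second continuum, the barrier, counted from the separated molecules, moves by 0.1 kcal/mol on the way from the gas phase into the SMD (solvation model based on density) continuum model of acetonitrile, at B3LYP-D3(BJ)/def2-SVP, in electronic energy: the two values count as about the same.

Where does the step lead? The path ends with a reaction energy of -23.4 kcal/mol between the minima at the two ends of the path, in electronic energy at ωB97M-V/def2-TZVP//B3LYP-D3(BJ)/def2-SVP in the gas phase. The geometry's own level has a reaction energy of -16.4 kcal/mol between the minima at the two ends of the path, in electronic energy at B3LYP-D3(BJ)/def2-SVP in the gas phase. The two sides show a reaction energy of -28.8 kcal/mol between the separate, relaxed molecules of the two sides, in electronic energy at ωB97M-V/def2-TZVP//B3LYP-D3(BJ)/def2-SVP in the gas phase. The blind forecast of -20.0 kcal/mol for the reaction energy in electronic energy between the separate, relaxed molecules of the two sides at ωB97M-V/def2-TZVP//B3LYP-D3(BJ)/def2-SVP in the gas phase was 8.8 kcal/mol too high.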